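In `c1cncc([C:7]2=[CH:8][CH2:5][C:4](=[O:3])[CH2:1]2)c1>>[O+:3]#[C-:4].c1cncc([C:7]([CH:8]=[CH2:5])=[CH2:1])c1`, two bonds have to break, C5-C4 and C1-C4, and no bond forms between atoms that stand apart in the ketone. Four further bonds change in order: C5-C8 rises to a double bond, C7-C1 rises to a double bond, C8-C7 drops to a single bond, and C4-O3 rises to a triple bond.

The step drawn here, read from left to right, is a cheletropic loss of carbon monoxide from a cyclic ketone to a diene.

What is the starting molecule? The ketone `[O:3]=[C:4]1[CH2:5][CH:8]=[C:7](c2cccnc2)[CH2:1]1` is a five-membered carbocycle, and going round it the atoms run C1, C4, C5, C8, C7 and back to C1. C4 is the carbonyl carbon, doubly bonded to O3. C7 and C8 carry the ring's double bond. The carbonyl group and the ring double bond are separated on each side by one methylene group, C1 on one side and C5 on the other.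

What sits on the reacting atoms? C7 bears a pyridine ring, joined through the ring carbon next but one to the pyridine nitrogen. C8 bears one hydrogen. C1 and C5 bear two hydrogens each. C4 bears no hydrogen: its three neighbours are O3, C1 and C5. The bonds of the pyridine ring stand outside the list of bonds that change.

How do the two breaking bonds compare as drawn? C1-C4 starts from a methylene carbon attached to C7, the ring carbon with the pyridine group. C5-C4 starts from a methylene carbon attached to C8, the ring carbon with the hydrogen. The ketone has no mirror symmetry through C4, and the two bonds have different surroundings.

What comes out at the product end? One fragment is carbon monoxide, `[C-:4]#[O+:3]`, made of C4 and O3. The other is the open-chain diene `[CH2:5]=[CH:8][C:7](=[CH2:1])c1cccnc1`, with the carbon chain C1, C7, C8, C5. C1 and C5, the two atoms bonded to C4 in the ketone, are its two methylene ends. C7 still bears the pyridine ring, now on an inner carbon of the diene, and C8 still bears its hydrogen.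

Energies are electronic, at B3LYP-D3(BJ)/def2-SVP in the gas phase, counted from the minimum at the reactant end of the path; how far a bond has come means the share made of its change in Wiberg bond order between the path's two ends.

54.7 kcal/mol up to the saddle point, +31.1 kcal/mol from end to end of the path.

At the saddle point C5-C4 measures 2.17 Å (bond order 0.38) and C1-C4 measures 2.08 Å (bond order 0.44).

58%: so far, on the mean, the two breaking bonds have come at the saddle point; over 333 steps of the class, computed alike, the median is 58%, and the middle eight tenths run from 56% to 60%: this step lies inside that span.

These steps split at their median reaction energy, +28.4 kcal/mol: the less uphill half has its saddle points at a median of 57%, the other half at 58%: within a point of each other: in this class the two halves do not part; this step is of the more uphill half.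

Three classes, computed alike and ordered by their median reaction energies, each with that median and, behind it, the median of how far the bonds have come at its saddle points: a 1,3-dipolar cycloaddition of a sulfine (a thiocarbonyl oxide) to an alkyne, 405 steps: -57.5 kcal/mol, 30%; a 6 pi electrocyclic ring closure, 174 steps: -22.7 kcal/mol, 40%; this step's class, 333 steps: +28.4 kcal/mol, 58%.

Eight of ten or more of the steps of this step's class keep within 2 points of its median; allow for as much on a next step of the class. For steps of this kind the more reliable ωB97M-V/def2-TZVP puts the reaction energy about 4 kcal/mol lower than B3LYP-D3(BJ)/def2-SVP does, which would make it about +27 kcal/mol for this step. At ωB97M-V/def2-TZVP the median reaction energy for this step's class would be about +24 kcal/mol in place of +28.4 kcal/mol. At ωB97M-V/def2-TZVP the median reaction energy for the 1,3-dipolar cycloaddition of a sulfine to an alkyne would be about -50 kcal/mol in place of -57.5 kcal/mol.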